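`C=C/[CH:6]=[N+:3](/C)[O-:1].FC(F)(F)[N:9]=[CH2:5]`

Which bonds have to be made and broken among C6, N3, O1, C5 and N9? Read them off the reaction as drawn: `C=C/[CH:6]=[N+:3](/C)[O-:1].FC(F)(F)[N:9]=[CH2:5]>>C=C[C@@H:6]1[N:3](C)[O:1][N:9](C(F)(F)F)[CH2:5]1`. As drawn, from left to right, this step is a 1,3-dipolar cycloaddition of a nitrone to an imine. This way round is one of two ways in which these two partners could add; calculation alone does not settle which way such partners take in an experiment.

What have you got on the left? The nitrone is a chain of three atoms, O1 on N3 on C6, with a formal positive charge on N3, a formal negative charge on O1, and a double bond between N3 and C6. N3 carries a methyl group. C6 carries one hydrogen and a vinyl group. In the imine, C5 is a methylene end, doubly bonded to N9, and N9 carries the trifluoromethyl group. Which bonds are new? C6-C5 forms between the two carbons, and O1-N9 forms between the oxygen and the imine nitrogen. And the double bonds? C6-N3 drops to a single bond, and C5-N9 drops to a single bond. What do you get on the right? C6, N3, O1, N9 and C5 make a five-membered ring with O1 between the two nitrogens. This product has no formal charges, and C6 is a stereocentre.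

Barriers are told in electronic energy, at B3LYP-D3(BJ)/def2-SVP; a solvent model enters by single points alone, on the geometries optimised in the gas phase; each barrier stands above the separated molecules. The transition state computed for this step is the endo one; the exo one lies lower in energy. For this step a barrier of 15.4 kcal/mol in the gas phase stands beside one of 15.6 kcal/mol in a conductor-like polarizable continuum model of toluene, and the shift is +0.2 kcal/mol. In the class as counted, 63 steps, the same change of medium shifts the barrier by +1.9 kcal/mol in the median, and by +1.2 kcal/mol to +2.5 kcal/mol in eight of ten; this step does not belong to those counted and lies below that span; most steps with a note of their own were left out of such counts, and so was this one. Should a further step of the class come up, to get the barrier in the conductor-like model of toluene, add 1.9 kcal/mol to the one in the gas phase; the margin on that is 0.7 kcal/mol, the farthest that the span runs from its median; the margin tells how well the one medium's barrier can stand in for the other's, nothing on the continuum model's accuracy. Worked through for this step, 15.4 kcal/mol plus 1.9 kcal/mol equals 17.3 kcal/mol, beside 15.6 kcal/mol computed in the conductor-like model of toluene; the gap, 1.7 kcal/mol, lies outside the margin; the barrier in the gas phase, left as it is, lies 0.2 kcal/mol from the value computed in the conductor-like model of toluene: nearer than the rule's estimate.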